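Let us begin with the groups around the reacting atoms in `[C:6]1(=[CH2:1])N(CC)C=Nc2c1c(nc(c2C#N)OC)C.C[C:3](C)C>>n1c(c2[C:6](N(CC)C=Nc2c(c1OC)C#N)[CH2:1][C:3](C)(C)C)C`. C1 is the methylene carbon of the substrate: it carries two hydrogens and a double bond to C6. C6 is a ring atom, bonded to a ring nitrogen that bears an ethyl group and to a carbon of the fused ring. That neighbouring carbon sits beside the carbon with the methyl group. Facing them we have the tert-butyl radical, whose centre C3 bears three methyl groups. The substrate has two fused six-membered rings, and one of them carries a methoxy group, a cyano group and a methyl group.

As drawn, the step is an attack of a carbon radical at the methylene carbon of a vinyl arene.

What changes between the drawings? C1-C3 forms as a new bond, and C1-C6 turns into a single bond. In the product the radical centre is C6.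

We now have questions on the board. How close do C1 and C3 stand at the saddle point? How long is C1-C6 there, set beside the double bond of the reactant and the single bond of the product? How high does the barrier lie, and where does the step come out?

We take the new bond. The transition state has C1-C3 at 2.34 Å in the transition state, and the product has C1-C3 measuring 1.56 Å at the product end. For C1-C6 we have C1-C6 at 1.34 Å at the reactant end, a C1-C6 distance of 1.36 Å in the transition state and a C1-C6 distance of 1.50 Å at the product end of the path.

Now we turn to the energies. The origin of the coordinates and energies is a neural network potential named OrbMol v2. From here on, energies are gas-phase electronic energy, measured from the complex of the two partners. The addition of C3 to C1 has a barrier that comes to 7.5 kcal/mol. Next comes a reaction energy of -27.0 kcal/mol from the first minimum to the last. A single arrangement and conformer of the partners was followed, and a lower one is not ruled out. The potential approximates ωB97M-V with def2-TZVPD.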